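`C[C@@:4]12[CH:2]=[CH:5][C@@H:8]([CH2:6][CH2:3]1)[C:10](C)=[C:11]2C#N>>C[c:4]1[cH:2][cH:5][cH:8][c:10](C)[c:11]1C#N.[CH2:6]=[CH2:3]`

`C[C:10]1=[C:11](C#N)[C@:4]2(C#N)[CH:2]=[CH:5][C@H:8]1[CH2:6][CH2:3]2>>C[c:10]1[cH:8][cH:5][cH:2][c:4](C#N)[c:11]1C#N.[CH2:6]=[CH2:3]`

Read from left to right, both reactions drawn here are of one class: each is a retro-Diels-Alder loss of an alkene from a bicyclooctadiene to an arene.

Both the methyl member and the cyano member start from one bicyclic skeleton with two bridgehead carbons, C4 and C8, joined by three bridges: an alkene bridge through C2 and C5, a second alkene bridge through C11 and C10, and a saturated bridge through C3 and C6. In both molecules C8 carries a hydrogen, C10 a methyl group and C11 a cyano group. In both reactions C4-C3 and C8-C6 break, and no new bond joins atoms that were apart. C6-C3 rises to a double bond, and C3 and C6 leave as ethene. The six remaining ring carbons, C4, C2, C5, C8, C10 and C11, make up the ring of the arene. The one group that differs stands on C4: a methyl group in the methyl member, a cyano group in the cyano member. It sits directly on a reacting atom, a bridgehead that loses a bond, and C4 is bonded to C11. The arene of the methyl member has its cyano group on C11, flanked by methyl groups on C4 and C10. The arene of the cyano member has cyano groups on the neighbouring atoms C4 and C11 and a methyl group on C10.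

The kind of energy and the level stay the same throughout: electronic energy, at B3LYP-D3(BJ)/def2-SVP; both members' barriers are counted from the reactant at its lowest located minimum; one set of geometries, from the gas phase, serves both media; two barriers that lie 1.0 kcal/mol or less apart count as too close to call.

For the methyl member the barrier in the gas phase is 29.9 kcal/mol, for the cyano member it is 28.4 kcal/mol, a gap of 1.5 kcal/mol with the cyano member as the lower.

In a conductor-like polarizable continuum model of acetonitrile, the methyl member has a barrier of 29.7 kcal/mol and the cyano member one of 28.4 kcal/mol: the cyano member has the lower barrier, by 1.3 kcal/mol.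

From the gas phase to the conductor-like model of acetonitrile the methyl member's barrier moves by -0.2 kcal/mol and the cyano member's by 0.0 kcal/mol; taken as the cyano member's barrier less the methyl member's, the gap is -1.5 kcal/mol in the gas phase and -1.3 kcal/mol in the conductor-like model of acetonitrile, a move of 0.2 kcal/mol.

Over 130 counted pairs, made of 110 reactions of this class, by size, the median move is 0.6 kcal/mol for a barrier and 0.3 kcal/mol for a gap, and eight gaps of ten move by 0.8 kcal/mol or less; 61 of the pairs have a gap that is called in the gas phase: in the conductor-like model of acetonitrile the order is kept in 59 of these, turned round in none and too close to call in 2; the class's count takes in this pair too.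

Where a further pair of the class comes in, the gap in the conductor-like model of acetonitrile is usually found within 0.8 kcal/mol of the gap in the gas phase; against a gap's 0.3 kcal/mol, a barrier's own median move is 0.6 kcal/mol: twice as much or more; none of these numbers says how accurate the continuum model is.

For this pair the gap's move is 0.2 kcal/mol: within the 0.8 kcal/mol that covers eight cases of ten; the cyano member has the lower barrier in the gas phase and in the conductor-like model of acetonitrile alike: the order holds.

How often such an estimate holds was counted on some computed cases of the class; for further cases it may hold less often.

Outside that comparison, on the same geometries, the more reliable ωB97M-V/def2-TZVP gives gas-phase barriers of 36.4 kcal/mol for the methyl member and 35.9 kcal/mol for the cyano member. By those values the two barriers are too close to rank. In acetonitrile, by the same solvent shifts as above, they become 36.2 kcal/mol for the methyl member and 35.9 kcal/mol for the cyano member, so there the two barriers are too close to rank.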